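A cyano group and a pyridyl group stand on neighbouring ring carbons in the reaction drawn as `N#C[C@H:4]1[C:7](=O)[CH:3]=[C:8]1c1ccccn1>>N#C/[CH:4]=[C:8](\c1ccccn1)[CH:3]=[C:7]=O`. The step drawn here, read from left to right, is an electrocyclic ring opening of a cyclobutenone to a vinylketene. The reactant is a four-membered carbocycle made up of C4, C7, C3 and C8. C7 is the carbonyl carbon, and its oxygen is the one atom it bears outside the ring. C3 carries one hydrogen and is joined to C8 by the double bond of the ring. C8 carries the pyridyl group, attached through the pyridine carbon next to the ring nitrogen. C4 is the saturated ring atom, a stereocentre that bears a hydrogen and the cyano group and is bonded to both C7 and C8. The bond C7-C4 therefore joins the carbonyl carbon to the carbon that bears the cyano group. That bond breaks, and the four-membered ring opens. C3-C8 drops to a single bond. C7-C3 rises to a double bond, and C8-C4 rises to a double bond. The pyridyl ring and the cyano triple bond are drawn unchanged on both sides of the arrow. The product `N#C/[CH:4]=[C:8](/[CH:3]=[C:7]=O)c1ccccn1` is an open chain: C7 now bears double bonds to both its oxygen and C3, forming the ketene unit, and C4, no longer a stereocentre, bears the cyano group and its hydrogen on a new alkene shared with C8. Counted from the minimum at the reactant end of the path: electronic energies, gas phase, geometries from B3LYP-D3(BJ)/def2-SVP throughout. This step's barrier is 20.2 kcal/mol at M06-2X/def2-TZVP and 21.2 kcal/mol at ωB97M-V/def2-TZVP: it moves by +1.0 kcal/mol. Over 91 steps of the class, computed alike, that change has a median of +0.9 kcal/mol; its middle eight tenths run from +0.6 kcal/mol to +1.5 kcal/mol: this step lies inside that span. A next step of this class computed alike: its barrier at M06-2X/def2-TZVP plus the class's median, give or take 0.6 kcal/mol, is what to expect at ωB97M-V/def2-TZVP: it held in eight of ten or more of these steps. This step's own sum, 21.1 kcal/mol, misses its barrier at ωB97M-V/def2-TZVP by 0.1 kcal/mol: within the allowance.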